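Student: When these two molecules react, which carbon of the triple bond ends up carrying the sulfur?

Tutor: Let us sharpen that: with one hydrogen and one sulfur to place on two carbons, how high is the barrier for each placement? Begin with the structures. One molecule is `CC(=O)c1ccc([C:5]#[CH:9])cc1`, a benzene ring with an acetyl group at one position and a triple bond at the opposite position. C5 is the carbon of the triple bond joined to the ring, and C9 is the carbon that carries its own hydrogen. The other molecule is `C[S:8][OH:3]`: S8 bears a methyl group and O3, and O3 bears H3.

The fork has two arms, named sulfur at less substituted carbon and sulfur at more substituted carbon, after the place where the sulfur lands. The arm with sulfur on C9 is drawn `CC(=O)c1ccc([C:5]#[CH:9])cc1.C[S:8][OH:3]>>CC(=O)c1ccc(/[CH:5]=[CH:9]/[S@@:8](C)=[O:3])cc1`. Here C9-S8 forms, C5-H3 forms and O3-H3 breaks. Its product, `CC(=O)c1ccc(/[CH:5]=[CH:9]/[S@@:8](C)=[O:3])cc1`, has the ring and the sulfur on opposite ends of the double bond. The arm with sulfur on C5 is drawn `CC(=O)c1ccc([C:5]#[CH:9])cc1.C[S:8][OH:3]>>CC(=O)c1ccc([C:5](=[CH2:9])[S@@:8](C)=[O:3])cc1`. Here C5-S8 forms, C9-H3 forms and O3-H3 breaks as well. Its product, `[CH2:9]=[C:5](c1ccc(C(C)=O)cc1)[S@@:8](C)=[O:3]`, has the ring and the sulfur on C5, and C9 becomes a methylene end. In both products S8 is bonded to three atoms: the methyl carbon, O3 and one carbon of the former triple bond.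

So three questions stand open. Where along each path does the transition state lie? How high is each barrier? What distinguishes the two transition states?

A word on terms: by bond order is meant the Wiberg bond order in the IAO basis, by charge the IAO charge, at B3LYP-D3(BJ)/def2-SVP. Now the position: the transition state is early in both paths. On the progress of the bonds and charges, the two paths are about the same in the mean share of their change in bond order that the three forming and breaking bonds have made, the charge on O3 and the charge on H3, all at the transition state.

Next come the heights, and energies are given in electronic energy at ωB97M-V/def2-TZVP//B3LYP-D3(BJ)/def2-SVP in the gas phase and a barrier is counted from the separated molecules, unless something else is named. For our two arms, going from the sulfur at more substituted carbon path to the sulfur at less substituted carbon path raises the barrier in electronic energy above the separated molecules at ωB97M-V/def2-TZVP//B3LYP-D3(BJ)/def2-SVP in the gas phase by 2.3 kcal/mol, from 12.4 kcal/mol to 14.7 kcal/mol. In the calculation, the sulfur at more substituted carbon path is favoured over the sulfur at less substituted carbon path, of the paths computed. And the products? The reaction energy in electronic energy between the separate, relaxed molecules of the two sides at ωB97M-V/def2-TZVP//B3LYP-D3(BJ)/def2-SVP in the gas phase on the sulfur at more substituted carbon path, -31.4 kcal/mol, and that on the sulfur at less substituted carbon path, -31.4 kcal/mol, are about the same.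

What, then, distinguishes the two transition states? Begin with the hydrogen in each arm. In the arm with sulfur on C9, O3-H3 and C5-H3 are about equally far along at the transition state of the sulfur at less substituted carbon path. In the arm with sulfur on C5, O3-H3 and C9-H3 are about equally far along at the transition state of the sulfur at more substituted carbon path. Across all the bonds in play, the synchronicity at the transition state of the sulfur at more substituted carbon path, 0.97, is larger than that at the transition state of the sulfur at less substituted carbon path, 0.89.

Now look at the charges on the reacting atoms. The arm with sulfur on C9 shows S8 with a charge of 0.64 e at the transition state of the sulfur at less substituted carbon path, C9 with a charge of -0.21 e and C5 with a charge of -0.18 e. The arm with sulfur on C5 shows S8 with a charge of 0.61 e at the transition state of the sulfur at more substituted carbon path, C5 with a charge of -0.03 e and C9 with a charge of -0.34 e. Set side by side, the charge on S8 at the transition state of the sulfur at more substituted carbon path, 0.61 e, is more negative than that at the transition state of the sulfur at less substituted carbon path, 0.64 e.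

One comparison of barriers remains: the barrier in electronic energy above the separated molecules at B3LYP-D3(BJ)/def2-SVP in the gas phase on the sulfur at less substituted carbon path, 9.2 kcal/mol, is higher than that on the sulfur at more substituted carbon path, 6.2 kcal/mol.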